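`F[C:8](CCC/[CH:7]=[CH:1]/[CH:4]=[CH2:5])=[CH2:6]`

Fluorine sits on C8, and C8 carries the methylene end C6 through a double bond. A chain of three methylene groups links C8 to C7. C7 is doubly bonded to C1, C1 is joined to C4, and C4 carries the methylene end C5 through a second double bond. The step as drawn is `F[C:8](CCC/[CH:7]=[CH:1]/[CH:4]=[CH2:5])=[CH2:6]>>F[C@@:8]12CCC[C@@H:7]1[CH:1]=[CH:4][CH2:5][CH2:6]2`. The step drawn here, read from left to right, is an intramolecular Diels-Alder reaction. C5-C6 forms, joining the two methylene ends, and C7-C8 forms, joining the two ends of the chain. C5-C4 drops to a single bond, C1-C7 drops to a single bond and C6-C8 drops to a single bond, while C4-C1 rises to a double bond. The product holds a six-membered ring fused to a five-membered ring. In the product, C1 and C4 carry the double bond, and fluorine remains on C8.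

From the structures alone, the forecaster reasoned that the short chain would hold C7 and C8 close from the start. The forecaster argued that fluorine would make C8 somewhat electron-poor relative to C6. The forecaster reasoned, probably mistakenly, that C7 would be the more nucleophilic end of the diene (an alkyl chain on C7 normally gives that role to the far end, C5). C7-C8 was therefore expected to change before C5-C6. Both bonds should still develop across a single saddle, so the path should have one stage. The forecaster judged that fluorine would help the barrier only modestly. The transition state should be central.

As the path is followed, what follows is electronic energy at B3LYP-D3(BJ)/def2-SVP in the gas phase, with each barrier counted from the minimum at the reactant end of the path, wherever nothing else is named. For the bonds, the bond orders are of Wiberg's kind, in the IAO basis. The atoms to watch are C5 with C6 and C7 with C8. In the calculation, 4% into the stretch of the path in which the bonds change, the electronic energy at B3LYP-D3(BJ)/def2-SVP in the gas phase stands at 12.6 kcal/mol above the minimum at the reactant end of the path; C5-C6 is 2.66 Å long (bond order 0.07), C7-C8 is 2.63 Å long (0.05).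

Where does the transition state lie? The transition state lies at 43% of the stretch of the path in which the bonds change. The blind forecast that the transition state would be central does not hold: judged by how far the bond changes have come at the transition state, 34% on average (under 40% early, over 60% late), the transition state is early; the per cent of the stretch says where it lies on the way, which is another measure.

How high is the climb? The calculation gives a barrier of 26.0 kcal/mol in electronic energy above the minimum at the reactant end of the path at ωB97M-V/def2-TZVP//B3LYP-D3(BJ)/def2-SVP in the gas phase. The path itself has a barrier of 22.1 kcal/mol in electronic energy above the minimum at the reactant end of the path at B3LYP-D3(BJ)/def2-SVP in the gas phase. The blind forecast of 27.0 kcal/mol for the barrier in electronic energy above the minimum at the reactant end of the path at B3LYP-D3(BJ)/def2-SVP in the gas phase lies 4.9 kcal/mol over the calculated value.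

Do C5-C6 and C7-C8 change together or one after the other? C5-C6 reaches half of its change at 50% of the stretch of the path in which the bonds change, and C7-C8 reaches half of its change at 55% of that stretch. The blind forecast that C7-C8 would change before C5-C6 along the path stays open: the calculation does not settle it. Now the profile as a whole. The forecast that the path would run in one stage holds: the path has a single stage.

The same two pairs of atoms, C5 with C6 and C7 with C8, come up once more. Along the computed path, 96% into the stretch of the path in which the bonds change, the electronic energy at B3LYP-D3(BJ)/def2-SVP in the gas phase stands at 23.5 kcal/mol below the minimum at the reactant end of the path; C5-C6 is 1.66 Å long (bond order 0.96), C7-C8 is 1.74 Å long (0.88). The point at 96% of that stretch is not the path's end: its energy stands 16.2 kcal/mol above the minimum at the product end of the path. The step has a reaction energy that comes to -39.7 kcal/mol in electronic energy between the minima at the two ends of the path at B3LYP-D3(BJ)/def2-SVP in the gas phase.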